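The molecule `CC([CH:8]=O)[C:1](N)=[O:5]` carries two carbonyl groups on one central carbon, which also bears a methyl group and a hydrogen: the formyl group, with C8 and its hydrogen H8, and the amide group, with C1, O5 and an amino group. The partner is ammonia, `[NH3:6]`, with N6 and, among its hydrogens, H6. The product `CC([C:8]([NH2:6])=O)[CH:1](N)[OH:5]` shows where these atoms end up. C8 now bears N6 and is the carbon of a new amide group, while C1 bears the former H8, a hydroxyl group made of O5 and the former H6, and its original amino group. Three bonds must form: C1-H8, C8-N6 and O5-H6. Two must break: C8-H8 and N6-H6. C1-O5 drops to a single bond. H8 thus passes from the formyl carbon to the amide carbon, and H6 passes from nitrogen to oxygen. All of these changes belong to the same step, and at its transition state the reacting atoms form a ring of six atoms: C1, H8, C8, N6, H6, O5 and back to C1.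

The saddle point and the minima on both sides were optimised at B3LYP-D3(BJ)/def2-SVP; every other level named here is a single point on those geometries. A drawing names the bonds and carries no energy. How high is this saddle point, and how far does that number differ from level to level on the same structures?

Barriers are counted from the separated molecules; unless something else is named they are given in electronic energy, in the gas phase, at B3LYP-D3(BJ)/def2-SVP. The reference for everything that comes next is a barrier in electronic energy above the separated molecules at B3LYP-D3(BJ)/def2-SVP in the gas phase that comes to 45.5 kcal/mol. One single point keeps the basis set of the optimisation and gives a barrier in electronic energy above the separated molecules at B3LYP/def2-SVP//B3LYP-D3(BJ)/def2-SVP in the gas phase that comes to 50.4 kcal/mol. A further single point, with another functional and another basis set, gives a barrier in electronic energy above the separated molecules at M06-2X/def2-TZVP//B3LYP-D3(BJ)/def2-SVP in the gas phase that comes to 52.6 kcal/mol. The remaining single point shares that basis set, has a functional of its own and yields a barrier in electronic energy above the separated molecules at ωB97M-V/def2-TZVP//B3LYP-D3(BJ)/def2-SVP in the gas phase that comes to 53.5 kcal/mol.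

Set against the geometry's own level, the same three single points line up in the same order. Going from B3LYP-D3(BJ)/def2-SVP to B3LYP/def2-SVP//B3LYP-D3(BJ)/def2-SVP, in electronic energy in the gas phase, raises the barrier, counted from the separated molecules, by 4.9 kcal/mol. For the next single point, going from B3LYP-D3(BJ)/def2-SVP to M06-2X/def2-TZVP//B3LYP-D3(BJ)/def2-SVP, in electronic energy in the gas phase, raises the barrier, counted from the separated molecules, by 7.1 kcal/mol. Finally, going from B3LYP-D3(BJ)/def2-SVP to ωB97M-V/def2-TZVP//B3LYP-D3(BJ)/def2-SVP, in electronic energy in the gas phase, raises the barrier, counted from the separated molecules, by 8.0 kcal/mol.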